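The two reactants are `C=[C:5](C)[CH:8]=O` and `N[CH:4]=[O:7]`, and the single product is `C=[C:5](C)[C@@H:4](N)[O:7][CH:8]=O`. In the first reactant C5 is an alkene carbon that bears a methyl group, a terminal methylene group and the formyl carbon C8. In the second, C4 is a carbonyl carbon that bears an amino group and is doubly bonded to O7. Read against the product, C5-C4 forms, C8-O7 forms and C5-C8 breaks. C4-O7 drops to a single bond. The formyl group thus sits on oxygen in the product, and C4 has the place on C5 that C8 had. The four reacting atoms form a ring of four atoms at the transition state.

From the structures alone, the forecaster expected a costly step. The forecaster reasoned that a ring of this size would give poor overlap between the breaking and the forming bond. It thought that the substituents on C5 and C4 would offer only weak help, and that the lost conjugation between alkene and aldehyde would be only partly repaid by the new ester. For the geometry, the forecaster argued that C8 should be largely released from C5 before O7 could bind it. It therefore expected a considerably stretched C5-C8 and a C8-O7 contact that would still be long. The forecaster concluded that C5-C8 would be further along than C8-O7 at the saddle point.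

The energies are electronic energies at B3LYP-D3/TZVP in the gas phase, each side as the set optimised it, each molecule on its own: the energies and the saddle point come from the RGD1 data set, which assigned the saddle point to this reaction with a trained classifier and reports no path followed from it at a DFT level. Ours are the bond orders (Wiberg, IAO basis) and the IAO charges, at B3LYP-D3(BJ)/def2-SVP on the set's geometries.

The optimised saddle point has C5-C4 at 2.07 Å and C8-O7 at 1.58 Å and C5-C8 at 1.95 Å at the transition state. For the breaking bond, the forecast of 2.05 Å for C5-C8 was 0.10 Å too long, which counts as a hit. The forecast of 1.90 Å for C8-O7 was 0.32 Å too long. How far has each bond come in bond order? The shares are these: C5-C8 has made 56% of its change in bond order, and C8-O7 has made 59% of its change in bond order. Concerning these two bonds, the blind forecast that C5-C8 would be further along than C8-O7 at the transition state stays open: the calculation does not settle it. The remaining new bond can be placed against the carbon-oxygen one: C5-C4 has made 37% of its change in bond order at the transition state, and at the transition state, C5-C4 is less advanced than C8-O7. Over the set, on average the three forming and breaking bonds stand at 51% of their change in bond order at the transition state, and the transition state is central.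

How high is the saddle point? The calculation gives a barrier above the separate reactants that comes to 64.0 kcal/mol. On this quantity, the blind forecast of 52.0 kcal/mol for the barrier was 12.0 kcal/mol too low. The two sides are compared by a reaction energy of -1.4 kcal/mol. The back reaction meets a reverse barrier of 65.4 kcal/mol above the product.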